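How high is the barrier for this step, and what does its transition state look like: `COc1ccc([C:3]2=[CH:2][CH2:5][C:7](=[O:6])[C@@H:1]2C)cc1>>COc1ccc(/[C:3]([CH:2]=[CH2:5])=[CH:1]\C)cc1.[C-:7]#[O+:6]`?

On seeing these structures, the forecaster thought that both ring bonds to the carbonyl carbon C7 would break in a single event.

As drawn, from left to right, this step is a cheletropic loss of carbon monoxide from a cyclic ketone to a diene.

Before we go on with that line of thought, let us read the drawing slowly. The reactant is a five-membered ring ketone. Going round its ring we meet C1, C3, C2, C5 and C7. C7 carries the carbonyl oxygen O6, C3 carries an aryl group with a methoxy substituent, and C1 carries a methyl group. C2 and C3 share the ring double bond. On the right of the arrow, C7 and O6 have left as carbon monoxide and the remaining carbons form an open diene. C5-C7 and C1-C7 break. C2-C3 drops to a single bond, while C3-C1 and C5-C2 each rise to a double bond and C7-O6 rises to a triple bond.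

Now back to the forecaster. The forecaster reasoned that the barrier would be paid by stretching two strong carbon-carbon single bonds. It thought the developing conjugation of the diene and the triple bond of carbon monoxide should repay part of that cost. The aryl group should stabilise the developing diene and should lower the barrier a little. The methyl group on C1 should stabilise partial radical or cationic character there, so the forecaster expected C1-C7 to run ahead of C5-C7. It expected C1-C7 to be clearly the longer of the two stretched bonds at the transition state. The forecaster judged the step to be roughly thermoneutral to mildly uphill, and that should put the transition state near the middle of the path.

Let us take the calculation one item at a time, beginning with the two bonds that break. The optimised structure starts from C5-C7 measuring 1.53 Å at the reactant end of the path and C1-C7 measuring 1.54 Å. Moving along the path, we arrive at C5-C7 measuring 2.13 Å at the transition state. The forecast of 2.05 Å for C5-C7 was 0.08 Å too short, which counts as a hit. Its partner on the other side of C7 comes to C1-C7 measuring 2.10 Å. The forecast of 2.25 Å for C1-C7 was 0.15 Å too long, which counts as a hit.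

Next comes the height of the climb, and the terms need fixing for that. Unless something else is named, an energy here is an electronic energy at ωB97M-V/def2-TZVP on geometries from B3LYP-D3(BJ)/def2-SVP in the gas phase, and a barrier is counted from the minimum at the reactant end of the path. The computed climb is a 55.8 kcal/mol barrier in electronic energy above the minimum at the reactant end of the path at ωB97M-V/def2-TZVP//B3LYP-D3(BJ)/def2-SVP in the gas phase. The blind forecast of 47.0 kcal/mol for the barrier in electronic energy above the minimum at the reactant end of the path at ωB97M-V/def2-TZVP//B3LYP-D3(BJ)/def2-SVP in the gas phase was 8.8 kcal/mol too low. The whole step carries a reaction energy in electronic energy between the minima at the two ends of the path at ωB97M-V/def2-TZVP//B3LYP-D3(BJ)/def2-SVP in the gas phase that comes to 25.5 kcal/mol. At this level, the step is further uphill than the forecaster's guess of roughly thermoneutral to mildly uphill.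

That leaves the look of the transition state, which we read from the bonding. The bond orders are of Wiberg's kind, in the IAO basis and the charges are IAO charges, at B3LYP-D3(BJ)/def2-SVP. For the two breaking bonds, the bond order of C5-C7 at the transition state, 0.40, and that of C1-C7, 0.41, are about the same. Around the rest of the chain, the transition state has a C5-C2 bond order of 1.43 at the transition state, a C3-C1 bond order of 1.34 and a C2-C3 bond order of 1.38. The departing carbonyl group shows a C7-O6 bond order of 2.24. Its carbon goes from 0.39 e on C7 at the reactant end of the path to 0.20 e on C7 at the transition state.

How many stages does the path have? The path runs in one stage. Along the path C5-C7 and C1-C7 change together. The calculation records a synchronicity of 0.98 at the transition state. At the transition state, C5-C7 and C1-C7 are about equally far along. In detail, C5-C7 stands at 59% of its change in bond order at the transition state, and C1-C7 stands at 57% of its change in bond order. On average the two breaking bonds stand at 58% of their change in bond order. The blind forecast that the transition state would be central holds: the transition state is central.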